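The one bond that has to be made in `CCOC(=O)c1cnc[c:9]([N:3]=[N+:4]=[N-:8])[n:1]1>>CCOC(=O)c1cnc[c:9]2[n:3][n:4][n:8][n:1]12` is N1-N8, between the ring nitrogen N1 and the terminal nitrogen N8 of the azide chain; no bond as drawn has to break. The step drawn here, read from left to right, is an azide-tetrazole ring closure. The azide chain stands on C9, and C9 is bonded to N1, so the new bond closes a loop through N3 and N4. The product carries a five-membered ring of four nitrogens and one carbon, fused to the original six-membered ring, and the ester group stays in place. On the way across, C9-N3 gains double-bond character. The saddle point and the minima on both sides were optimised at B3LYP-D3(BJ)/def2-SVP, and every other level here is a single point on those geometries. How high is the barrier at that level? What do the other levels give for this saddle point, and how large is the difference from level to level? On which side of zero does the reaction energy land at each level?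

For the energies, here the level is B3LYP-D3(BJ)/def2-SVP in the gas phase, energies are told in electronic energy and a barrier is measured from the reactant at its lowest located minimum, save where something else is named. Closing N1-N8 costs a 21.7 kcal/mol barrier at B3LYP-D3(BJ)/def2-SVP in the gas phase, in electronic energy, above the reactant at its lowest located minimum. A change of basis set gives a 21.4 kcal/mol barrier at B3LYP-D3(BJ)/def2-TZVP//B3LYP-D3(BJ)/def2-SVP in the gas phase, in electronic energy, above the reactant at its lowest located minimum. A second functional gives a 21.9 kcal/mol barrier at PBE0-D3(BJ)/def2-SVP//B3LYP-D3(BJ)/def2-SVP in the gas phase, in electronic energy, above the reactant at its lowest located minimum. A third functional gives a 23.2 kcal/mol barrier at ωB97X-D/def2-SVP//B3LYP-D3(BJ)/def2-SVP in the gas phase, in electronic energy, above the reactant at its lowest located minimum. The last level, which differs in functional and basis set alike, gives a 21.8 kcal/mol barrier at M06-2X/6-31G(d)//B3LYP-D3(BJ)/def2-SVP in the gas phase, in electronic energy, above the reactant at its lowest located minimum.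

Now the other end of the path, in the same order of levels. The closed ring comes with a 5.5 kcal/mol reaction energy at B3LYP-D3(BJ)/def2-SVP in the gas phase, in electronic energy, between the reactant and the product, each at its lowest located minimum. The change of basis set gives a 5.6 kcal/mol reaction energy at B3LYP-D3(BJ)/def2-TZVP//B3LYP-D3(BJ)/def2-SVP in the gas phase, in electronic energy, between the reactant and the product, each at its lowest located minimum. The second functional gives a 1.3 kcal/mol reaction energy at PBE0-D3(BJ)/def2-SVP//B3LYP-D3(BJ)/def2-SVP in the gas phase, in electronic energy, between the reactant and the product, each at its lowest located minimum. The third gives a 1.9 kcal/mol reaction energy at ωB97X-D/def2-SVP//B3LYP-D3(BJ)/def2-SVP in the gas phase, in electronic energy, between the reactant and the product, each at its lowest located minimum. The last level gives a -0.6 kcal/mol reaction energy at M06-2X/6-31G(d)//B3LYP-D3(BJ)/def2-SVP in the gas phase, in electronic energy, between the reactant and the product, each at its lowest located minimum.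

How large is the step from the geometry's own level to each of the others? For the basis set, in electronic energy in the gas phase, the change from B3LYP-D3(BJ)/def2-SVP to B3LYP-D3(BJ)/def2-TZVP//B3LYP-D3(BJ)/def2-SVP moves the barrier, counted from the reactant at its lowest located minimum, by 0.3 kcal/mol: the two values count as about the same. For the second functional, in electronic energy in the gas phase, the change from B3LYP-D3(BJ)/def2-SVP to PBE0-D3(BJ)/def2-SVP//B3LYP-D3(BJ)/def2-SVP moves the barrier, counted from the reactant at its lowest located minimum, by 0.2 kcal/mol: the two values count as about the same. For the third, in electronic energy in the gas phase, the change from B3LYP-D3(BJ)/def2-SVP to ωB97X-D/def2-SVP//B3LYP-D3(BJ)/def2-SVP raises the barrier, counted from the reactant at its lowest located minimum, by 1.5 kcal/mol. Finally, in electronic energy in the gas phase, the change from B3LYP-D3(BJ)/def2-SVP to M06-2X/6-31G(d)//B3LYP-D3(BJ)/def2-SVP moves the barrier, counted from the reactant at its lowest located minimum, by 0.1 kcal/mol: the two values count as about the same.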